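Student: How does this step run, from the two molecules on the left to the ring on the right: `CC(=O)[C:9]#[N+:2][O-:6].CO[C@@H](C)[CH:8]=[O:7]>>CO[C@@H](C)[C@H:8]1[O:6][N:2]=[C:9](C(C)=O)[O:7]1`?

Tutor: Let us start with the bonds. Two new bonds have to form, C9-O7 and O6-C8. O7-C8 drops to a single bond, and C9-N2 is drawn triple on the left and double in the ring. No bond breaks outright. As drawn, from left to right, this step is a 1,3-dipolar cycloaddition of a nitrile oxide to a carbonyl group. Partner A is `CC(=O)[C:9]#[N+:2][O-:6]`, which bears N2, O6 and C9, and partner B is `CO[C@@H](C)[CH:8]=[O:7]`, which bears O7 and C8.

Now look at what sits around those atoms. C9 carries the acetyl group, and it keeps that group in the product. N2 has a formal positive charge and O6 a formal negative charge. C8 is an aldehyde carbon with one hydrogen, and its neighbour is a stereocentre bearing a methoxy group and a methyl group. In the product, C8, O6, N2, C9 and O7 make up a ring of five atoms.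

That leaves several open questions. How long are the new bonds at the transition state, and how far has each come? Which partner gives electrons? How high is the barrier, and where does the step end?

Take the lengths. The calculation has C9-O7 at 1.94 Å and O6-C8 at 2.15 Å at the transition state. For comparison, the finished ring has C9-O7 at 1.36 Å at the product end of the path and O6-C8 at 1.44 Å.

Is either new bond further along than the other? For that we turn from lengths to bond orders. By bond order is meant the Wiberg bond order in the IAO basis, by charge the IAO charge, at B3LYP-D3(BJ)/def2-SVP. The new bonds carry a bond order of 0.32 for C9-O7 at the transition state and a bond order of 0.29 for O6-C8. O6-C8 and C9-O7 are about equally far along at the transition state, and the two forming bonds have made 31% of their change in bond order on average at the transition state. The bonds that the partners bring with them stand at a bond order of 2.07 for C9-N2, a bond order of 1.56 for O7-C8 and a bond order of 1.37 for N2-O6.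

Where does this place the saddle point between the two ends? The transition state is early, and the path runs in one stage.

Which way has charge moved by then? Partner A has given up 0.04 e of charge at the transition state, and partner B has taken up 0.04 e of charge at the transition state.

Now for the energies. The level is ωB97M-V/def2-TZVP//B3LYP-D3(BJ)/def2-SVP in the gas phase and the energies are given in electronic energy, unless something else is named; a barrier is counted from the separated molecules. How high is the climb? The calculation gives a barrier in electronic energy above the separated molecules at ωB97M-V/def2-TZVP//B3LYP-D3(BJ)/def2-SVP in the gas phase that comes to 10.4 kcal/mol.

What does it cost to bend each partner into shape, and what comes back from their interaction? The 24.4 kcal/mol of electronic energy to distort partner A, the 5.3 kcal/mol of electronic energy to distort partner B and the electronic interaction energy of -21.8 kcal/mol between them add up to the barrier of 7.9 kcal/mol in electronic energy above the separated molecules at B3LYP-D3(BJ)/def2-SVP in the gas phase.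

Where does the step end? The computed path closes with a -42.4 kcal/mol reaction energy in electronic energy between the separate, relaxed molecules of the two sides at ωB97M-V/def2-TZVP//B3LYP-D3(BJ)/def2-SVP in the gas phase.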